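The forecaster could see the two drawn molecules, the list of bonds that change, and the product; it could see no energy, no distance and no charge from the calculation. To fix the names, partner A is `[CH2-:8]/[N+:2](C)=[CH:4]\c1ccccc1`, which bears N2, C4 and C8, and partner B is `[CH:6]1=[CH:1]C1`, which bears C1 and C6. In partner A the nitrogen N2 carries a formal positive charge and a methyl group, the methylene carbon C8 carries the formal negative charge, and C4 bears the phenyl ring. Partner B is a ring of three carbons with one double bond, between C1 and C6. The product `C[N:2]1[CH2:8][C@H:6]2C[C@H:1]2[C@@H:4]1c1ccccc1` is a pyrrolidine ring fused to a cyclopropane. To reach it, C4-C1 forms and C8-C6 forms, and C1-C6 and N2-C4 each drop to a single bond. The reacting atoms make up a ring of five at the transition state, and the path treated is the endo one.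

From these structures the forecaster reasoned that the barrier should be low. It thought that the ylide would offer high-lying electrons and that the phenyl group on C4 would narrow the frontier gap. The forecaster argued that the small ring's double bond would need hardly any reshaping on the way to the product, and that much energy would be released as it becomes a cyclopropane. The forecaster expected a shallow hill above the separated molecules. On the geometry, the forecaster reasoned that the unsubstituted methylene end with its concentrated negative charge would bond more readily, so that its distance to C6 should be the shorter of the two. The phenyl-bearing C4 was thought to keep its remaining charge stabilised, so that its contact with C1 would be the longer one. The forecaster concluded that a low barrier and a large release of energy should go with an early transition state, in which both forming bonds would still be long.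

Geometry comes first in the calculated results. As to the course of the reaction, the path runs in one stage. At the optimised saddle point the contact at the phenyl-bearing carbon appears as C4-C1 measuring 2.60 Å at the transition state, against C4-C1 measuring 1.53 Å at the product end of the path. On this distance, the blind forecast of 2.48 Å for C4-C1 at the transition state came out 0.12 Å too short, which counts as a hit. The methylene end shows C8-C6 measuring 2.52 Å, and the finished bond is found as C8-C6 measuring 1.52 Å at the product end of the path. The blind forecast of 2.25 Å for C8-C6 at the transition state came out 0.27 Å too short.

How much bonding these distances carry is a matter of bond orders, and a convention is needed: charges are IAO charges and bond orders are Wiberg bond orders in the IAO basis, at B3LYP-D3(BJ)/def2-SVP. By that count the bond order of C4-C1 at the transition state, 0.17, and that of C8-C6, 0.20, are about the same. The double bond of partner B retains a C1-C6 bond order of 1.71 at the transition state. In terms of progress, the two forming bonds have made 15% of their change in bond order on average, and the calculation assigns a synchronicity of 0.91 at the transition state. Concerning the place of the saddle point along the path, the blind forecast that the transition state would be early holds: the saddle point is early.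

Electron flow between the two molecules can be followed as well. Among the frontier orbitals, the gap from the HOMO of partner A to the LUMO of partner B at B3LYP-D3(BJ)/def2-SVP, 4.4 eV, is smaller than the gap from the HOMO of partner B to the LUMO of partner A at B3LYP-D3(BJ)/def2-SVP, 5.9 eV. In the same direction, partner A has given up 0.11 e of charge at the transition state.

The energies remain, and they too need their convention: barriers are counted from the separated molecules; unless something else is named they are given in electronic energy, in the gas phase, at ωB97M-V/def2-TZVP//B3LYP-D3(BJ)/def2-SVP. The reaction as a whole is described by a reaction energy in electronic energy between the separate, relaxed molecules of the two sides at ωB97M-V/def2-TZVP//B3LYP-D3(BJ)/def2-SVP in the gas phase that comes to -96.7 kcal/mol. A continuum changes the height of the saddle point as follows: going from the gas phase to a conductor-like polarizable continuum model of acetonitrile at B3LYP-D3(BJ)/def2-SVP, in electronic energy, raises the barrier, counted from the separated molecules, by 1.1 kcal/mol. Two other functionals on the same geometry give a -2.4 kcal/mol barrier in electronic energy above the separated molecules at M06-2X/def2-TZVP//B3LYP-D3(BJ)/def2-SVP in the gas phase and a -1.7 kcal/mol barrier in electronic energy above the separated molecules at ωB97X-D/def2-TZVP//B3LYP-D3(BJ)/def2-SVP in the gas phase. The reference treatment yields a -3.0 kcal/mol barrier in electronic energy above the separated molecules at ωB97M-V/def2-TZVP//B3LYP-D3(BJ)/def2-SVP in the gas phase. For the height of the saddle point, then, the blind forecast of 6.0 kcal/mol for the barrier in electronic energy above the separated molecules at ωB97M-V/def2-TZVP//B3LYP-D3(BJ)/def2-SVP in the gas phase came out 9.0 kcal/mol too high.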